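`[Pd+:5](<-[P:4](C(C)(C)C)(C(C)(C)C)c1c(cccc1)-c1ccccc1)(<-[OH:3][B-:1]1([c:6]2ccc(cc2)F)OCCO1)[c:2]1c(c(n(C2CCCCC2)nc1)=O)OC`

On both sides of the step, Pd5 holds the pyridazinone ring through C2, a ring that carries a methoxy group, a carbonyl and a cyclohexyl group on nitrogen, and O3 links Pd5 to B1, which keeps its dioxaborolane ring. The step reads: `[Pd+:5](<-[P:4](C(C)(C)C)(C(C)(C)C)c1c(cccc1)-c1ccccc1)(<-[OH:3][B-:1]1([c:6]2ccc(cc2)F)OCCO1)[c:2]1c(c(n(C2CCCCC2)nc1)=O)OC>>[Pd:5]([c:2]1c(OC)c(=O)n(C2CCCCC2)nc1)(<-[P:4](C(C)(C)C)(c1c(cccc1)-c1ccccc1)C(C)(C)C)([c:6]1ccc(F)cc1)<-[OH:3][B:1]1OCCO1`

The step is a transmetalation from a bound boronate. Pd5 carries biphenylyl di-tert-butylphosphine through P4. The origin of energies and geometries is OrbMol v2, which is a neural network potential. The moving group is the para-fluorophenyl ring, which enters through C6. The drawing of the start puts a formal negative charge on B1 and a formal positive charge on Pd5, and the drawing of the end puts neither. O3 bears its hydrogen on both sides and gives its electrons to Pd5 in both drawings. At the start C6 is bound to B1 and already reaches the fourth site on Pd5. The bond Pd5-C6 is completed, and C6-B1 is lost.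

The drawing leaves several matters open. Which atom faces which around Pd5? How far does C6 stand from Pd5 at each point, and how far has C6-B1 stretched by the saddle point? Does B1-O3 respond, and do the bonds from Pd5 to P4 and C2? What does the passage cost in energy, and does it end downhill?

Around Pd5, C6 faces P4 and O3 faces C2 in the transition structure. Pd5-C6 moves from 2.33 Å through 2.14 Å in the transition structure to 2.03 Å, and C6-B1 is 1.64 Å at the start and 1.98 Å in the transition structure. B1-O3 passes from 1.55 Å at the start to 1.46 Å in the transition state and to 1.38 Å at the end. At the start the angle C6-Pd5-O3 is 69°, at the saddle point 79°, at the end 90°. Pd5-P4 passes from 2.31 Å through 2.36 Å in the transition structure to 2.43 Å, while Pd5-C2 stays at 1.98 Å throughout. The angle C2-Pd5-O3 moves from 172° through 168° in the transition structure to 172°.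

The measure is gas-phase electronic energy, from the first minimum, save where noted. The path crosses a saddle point 8.7 kcal/mol above the start in electronic energy, and the thermal treatment gives 7.4 kcal/mol as the free energy of activation at 298 K (low modes after Grimme). The path was traced from a single initial conformer. The end lies 5.2 kcal/mol below the start in electronic energy, and the free energy of the step at 298 K comes to -7.0 kcal/mol. The potential aims to copy ωB97M-V with def2-TZVPD. The path also has a return barrier of 13.9 kcal/mol in electronic energy. The other steps of the cycle were not computed.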